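`[CH:2]#[N+:4][CH2-:5].C[C:8]#[C:6]c1ccc(F)cc1>>C[C:8]1=[C:6](c2ccc(F)cc2)[CH:2]=[N:4][CH2:5]1`

`C[C:2]#[N+:4][CH2-:5].C[C:8]#[C:6]c1ccc(F)cc1>>C[C:2]1=[N:4][CH2:5][C:8](C)=[C:6]1c1ccc(F)cc1`

Each of the two reactions drawn here, read from left to right, is a 1,3-dipolar cycloaddition of a nitrile ylide to an alkyne.

Both reactions share one alkyne, with the triple bond C6-C8, a methyl group on C8 and a para-fluorophenyl ring on C6. They also share the three-atom core of the ylide: C2 is triply bonded to N4, and N4 is singly bonded to the methylene carbon C5. As drawn, N4 carries the positive formal charge and C5 the negative one. In the hydrogen member and the methyl member alike, two bonds form, C2-C6 and C5-C8, and no bond breaks as drawn. In each product, C6-C8 is a double bond, and the triple bond between carbon and nitrogen of the ylide has become a double bond. The one group that is changed stands on C2: a hydrogen atom in the hydrogen member, a methyl group in the methyl member. It therefore sits directly on a reacting atom, one that gains the new bond C2-C6. Each product is a neutral five-membered ring of four carbons and one nitrogen. Around that ring lie C2, N4, C5, C8 and C6, in this sequence; C5 is now a ring methylene, C8 keeps its methyl group and C6 its para-fluorophenyl ring.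

Gaps of 1.0 kcal/mol or less are left uncalled; either member's barrier starts from the separated molecules; both media are asked on one set of geometries, optimised in the gas phase; every barrier below is an electronic energy at B3LYP-D3(BJ)/def2-SVP. The hydrogen member's barrier stands at 10.0 kcal/mol and the methyl member's at 6.9 kcal/mol in the gas phase; between the two lies a gap of 3.1 kcal/mol, the methyl member being the lower. In a conductor-like polarizable continuum model of toluene, the hydrogen member has a barrier of 11.0 kcal/mol and the methyl member one of 7.9 kcal/mol; the gap is 3.1 kcal/mol, and the lower barrier is the methyl member's. From the gas phase to the conductor-like model of toluene the hydrogen member's barrier moves by +1.0 kcal/mol and the methyl member's by +1.0 kcal/mol; the gap, the methyl member's barrier less the hydrogen member's, stays at -3.1 kcal/mol: no move, to the tenth. With 136 pairs of 153 reactions of this class counted, 1.0 kcal/mol is the median size of a barrier's move and 0.3 kcal/mol that of a gap's; eight of ten gaps move by 0.5 kcal/mol or less; among the 99 pairs with a called gap in the gas phase the order is the same in the conductor-like model of toluene for 94, the other way round for none and too close to call for 5; this pair is among those counted. Should a further pair of this class come up, carry the gap over from the gas phase to the conductor-like model of toluene unchanged and allow 0.5 kcal/mol, which covers eight cases of ten; a barrier by itself moves by 1.0 kcal/mol in the median, at least twice as far as a gap (0.3 kcal/mol); how true the continuum model is lies outside these numbers. For this pair the gap's move is 0.0 kcal/mol: within the 0.5 kcal/mol of eight in ten; the pair's order holds: the methyl member has the lower barrier in the gas phase and in the conductor-like model of toluene.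

How often such an estimate holds was counted on some computed cases of the class; for further cases it may hold less often.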